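What happens to this diene when it rearranges, and how high is the barrier for it?

Let us start with the drawing: `C/[CH:4]=[CH:1]/[CH2:5][CH2:2]/[CH:7]=[CH:6]/C1CC1>>C[C@H:4]([CH:1]=[CH2:5])[C@@H:6](C1CC1)[CH:7]=[CH2:2]`. On the left, C4 carries a methyl group and stands in a double bond to C1. C6 carries a cyclopropyl ring, three carbons closed on themselves, and stands in a double bond to C7. Both double bonds are drawn trans. Between them lies a link of two methylene groups: C1 is joined to C5, C5 to C2, and C2 to C7. Read along the backbone, the reacting atoms run C4, C1, C5, C2, C7, C6, with a double bond at each end and the single bond C5-C2 in the middle.

Now take the right-hand side. C4 and C6 are bonded to each other, and each bears one hydrogen. C4 keeps its methyl group and C6 keeps its cyclopropyl ring. Each of the two also bears a vinyl group: C1 and C5 form the one on C4, and C7 and C2 form the one on C6. C5 and C2 are now the terminal carbons of those vinyl groups, and they are no longer joined to each other. C4 and C6 are stereocentres in the product as drawn, and the reactant has none. No atom leaves and none arrives, so reactant and product are isomers, and neither shows a formal charge.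

So one bond forms and one bond breaks, while the two double bonds stand in new places. At the transition state the reacting atoms form a ring of six atoms, a boat. How high is the barrier to get there?

Each number in a solvent rests on single points at the gas-phase geometries, in electronic energy at B3LYP-D3(BJ)/def2-SVP, and is set against the gas phase; the barrier is counted from the minimum at the reactant end of the path; up to 0.5 kcal/mol counts as about the same. The calculation finds a barrier of 42.2 kcal/mol in the gas phase for this rearrangement. The conductor-like model leaves the barrier unchanged to the tenth of a kcal/mol in acetonitrile and leaves it unchanged to the tenth of a kcal/mol in toluene: both count as about the same as in the gas phase. SMD raises the barrier by 1.1 kcal/mol in acetonitrile and raises it by 1.4 kcal/mol in toluene. The two continuum models part most for toluene: SMD gives a barrier 1.4 kcal/mol higher than the conductor-like model. The charges are IAO charges. The labelled atoms are the six backbone carbons C4, C1, C5, C2, C7 and C6: C4-C6 forms, C5-C2 breaks, C1-C5 rises to a double bond, C2-C7 rises to a double bond, C4-C1 drops to a single bond and C7-C6 drops to a single bond. The labelled atoms bear about as much charge, whatever its sign, at the transition state as at the reactant end of the path. Take 100 steps computed alike whose labelled atoms bear about as much charge, signs aside, at the transition state: acetonitrile in the conductor-like model lowers the barrier in 51 of them, leaves it about the same in 33 and raises it in 16; this step is among the 33 with about the same barrier; in SMD acetonitrile raises this step's barrier. With the geometries unchanged, a better level, ωB97M-V/def2-TZVP, gives this step a gas-phase barrier of 49.7 kcal/mol.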